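Bonds to make and break in `C[N+:5](C)([C@@H:7](C1CC1)[CH:3]=[CH2:1])[O-:4]>>C[N:5](C)[O:4][CH2:1]/[CH:3]=[CH:7]\C1CC1`: C1-O4 forms and C7-N5 breaks. As drawn, from left to right, this step is a [2,3]-Meisenheimer rearrangement of an allylic amine oxide. The reactant is neutral overall and has two formal charges: N5 carries the plus, O4 the minus. N5 has four neighbours: two methyl groups, O4 and C7. C7 is a stereocentre bearing one hydrogen, a cyclopropyl group, N5 and a vinyl group, whose inner carbon is C3 and whose terminal methylene is C1. The reacting atoms form a chain, O4, N5, C7, C3, C1, with O4 and C1 at its ends. C3-C7 rises to a double bond and C1-C3 drops to a single bond. The product carries no formal charges, and N5 in it is an amine nitrogen bonded to the two methyl groups and O4. O4 is bonded to C1, a methylene attached to the alkene carbon C3. C7 is now an alkene carbon bearing one hydrogen and the cyclopropyl group, and the drawing has C1 and the cyclopropyl group cis across C3-C7. Barriers are told in electronic energy, at B3LYP-D3(BJ)/def2-SVP; barriers are heights above the reactant at its lowest located minimum; the geometries are those optimised in the gas phase, and a solvent model enters by single-point energies on them. From the gas phase to a conductor-like polarizable continuum model of toluene this step's barrier goes from 13.3 kcal/mol to 15.5 kcal/mol; that makes a shift of +2.2 kcal/mol. With 91 steps of this class counted, the same change of medium shifts the barrier by +2.4 kcal/mol in the median, and by +1.1 kcal/mol to +3.1 kcal/mol in eight of ten; this step belongs to those counted and lies within that span. If a further step of this class is in question, the estimate of the barrier in the conductor-like model of toluene is the value in the gas phase plus 2.4 kcal/mol, plus or minus 1.3 kcal/mol (so far does the span reach from its median); the margin speaks of the shift alone and leaves open whether the continuum model is right; more than half of the median shift is margin here (1.3 kcal/mol of 2.4 kcal/mol): the direction carries to a further step, the size much less so. Worked through for this step, 13.3 kcal/mol plus 2.4 kcal/mol equals 15.7 kcal/mol, and the calculation in the conductor-like model of toluene has 15.5 kcal/mol, so that 0.2 kcal/mol lies between the two, inside the margin; without the 2.4 kcal/mol of the rule the gap is 2.2 kcal/mol. This step's gas-phase barrier is better taken from ωB97M-V/def2-TZVP, which on the same geometries gives 24.9 kcal/mol.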